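Take a look at the reaction on the board: `C[n:5]1[n:3][c:7](-c2ccc(F)cc2)[o:6][c:2]1=O>>C[N-:5][N+:3]#[C:7]c1ccc(F)cc1.O=[C:2]=[O:6]`. Start at the reacting atoms and read what each one carries as drawn. N5 bears a methyl group. C7 bears a para-fluorophenyl group. C2 bears a carbonyl oxygen outside the ring. N3 carries no group at all: its two neighbours are N5 and C7. O6 is bare as well, with C7 and C2 as its neighbours.

The step drawn here, read from left to right, is a loss of carbon dioxide from a 1,3,4-oxadiazol-2(3H)-one to a nitrile imine.

So what is the reactant? It is a five-membered ring of two nitrogens, one oxygen and two carbons. Read round it from N5: N3, C7, O6, C2, and back to N5.

What stands on the right of the arrow? Two separate molecules. One is an open chain: the methyl group on N5, N5 joined to N3, N3 joined to C7, and the para-fluorophenyl group on C7. The other is carbon dioxide, built from C2, O6 and the carbonyl oxygen. Formal charges appear on the right: N5 is drawn negative and N3 positive. The reactant as drawn carries none.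

Which bonds have to go? Two bonds break, C7-O6 and N5-C2, both in the same step. Both are ring bonds, so the ring is cut in two places and two fragments come away. The atoms N5, N3 and C7 stay in one fragment, and C2 and O6 stay in the other.

And the bonds that remain? C2-O6 rises to a double bond, which gives C2 two double bonds to oxygen. C7-N3 stands as a triple bond on the right. The methyl group stays on N5 and the para-fluorophenyl group stays on C7, and the bonds to these groups do not change.

Where, then, does the saddle point of this step stand on its path?

Counted from the minimum at the reactant end of the path, the energies are electronic, at B3LYP-D3(BJ)/def2-SVP in the gas phase; how far a bond has come is measured by the share made of its change in Wiberg bond order from end to end of the path. 54.9 kcal/mol up to the saddle point, +43.0 kcal/mol from end to end of the path. The saddle point has C7-O6 at 2.48 Å (bond order 0.11) and N5-C2 at 1.67 Å (bond order 0.62). The 89 steps of its class, computed alike, have a median of 70% for how far the two breaking bonds have come at the saddle point, and eight of ten lie between 68% and 70%; here it is 69% on the mean: this step lies at the lower edge of that span, within a point of its end. Cut in two at their median reaction energy, +38.3 kcal/mol, these steps stand so: the less uphill half has its saddle points at a median of 70%, the other half at 69%: within a point of each other: in this class the two halves do not part; this step is of the more uphill half. Beside two other classes computed alike, from the most downhill on, each with its median reaction energy and the median of how far the bonds have come at its saddle points: 55 steps of the kind a 1,3-dipolar cycloaddition of a nitrile sulfide to a nitrile: -51.7 kcal/mol, 20%; 35 steps of the kind a 1,3-dipolar cycloaddition of a nitrile oxide to an imine: -33.2 kcal/mol, 24%; this step's own class, 89 steps: +38.3 kcal/mol, 70%. In 99 of every 100 steps of this step's class the bond that stands in C7-O6's place is further along at the saddle point than the one in N5-C2's, in 0 the other way round; in 1 the two are level or no call can be made; in this step C7-O6 is the further along. Eight of ten or more of the steps of this step's class keep within 2 points of its median; allow for as much on a next step of the class.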